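`C[N+:9](=[CH2:5])[CH-:3][C:6](C(=O)C(F)(F)F)=[C:4](C)[CH3:8]`

When people quote the barrier of a hydrogen shift like this one, which number do they mean?

Let us begin with the bonds: H8-C8 has to break and H8-C5 has to form, in this reaction: `C[N+:9](=[CH2:5])[CH-:3][C:6](C(=O)C(F)(F)F)=[C:4](C)[CH3:8]>>C[N:9]([CH3:5])/[CH:3]=[C:6](/C(=O)C(F)(F)F)[C:4](C)=[CH2:8]`. On the left, C8 belongs to a methyl group on C4, and C5 is the methylene end on the positively charged N9, with the negative charge drawn on C3. On the right, C5 belongs to a methyl group on N9, and C8 is a methylene end. The rest of the drawing changes as well: C8-C4 rises to a double bond, C6-C3 rises to a double bond, C4-C6 drops to a single bond and N9-C5 drops to a single bond.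

As drawn, from left to right, this step is a [1,6] shift of hydrogen from a methyl group, cis to the dipole on the far carbon of the vinyl group, to the methylene end of a vinyl azomethine ylide, giving an N-methyl-1-aminodiene.

How high is the saddle point between these two structures? Does that height stay put when the kind of energy changes? And what happens when the level of theory changes on the same geometries?

Energies are given in electronic energy at ωB97M-V/def2-TZVP//B3LYP-D3(BJ)/def2-SVP in the gas phase and a barrier is counted from the reactant at its lowest located minimum, unless something else is named. For this shift the calculation finds a 4.8 kcal/mol barrier above the reactant at its lowest located minimum, in electronic energy at ωB97M-V/def2-TZVP//B3LYP-D3(BJ)/def2-SVP in the gas phase.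

Now change the kind of energy, one move at a time. Zero-point energy comes next, and the step then has a 3.4 kcal/mol barrier above the reactant at its lowest located minimum, in electronic energy with zero-point energy at ωB97M-V/def2-TZVP//B3LYP-D3(BJ)/def2-SVP in the gas phase. Enthalpy brings a 2.7 kcal/mol barrier above the reactant at its lowest located minimum, in enthalpy at ωB97M-V/def2-TZVP//B3LYP-D3(BJ)/def2-SVP in the gas phase. Free energy with harmonic vibrations brings a 4.5 kcal/mol barrier above the reactant at its lowest located minimum, in free energy (harmonic, 1 atm) at ωB97M-V/def2-TZVP//B3LYP-D3(BJ)/def2-SVP in the gas phase.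

The treatment of low modes after Grimme places the entropy of each vibration between that of a harmonic oscillator and that of a free rotor, nearer the rotor the softer the vibration, while zero-point energy and enthalpy stay harmonic. With this treatment the step has a 4.1 kcal/mol barrier above the reactant at its lowest located minimum, in free energy (low modes after Grimme, 1 atm) at ωB97M-V/def2-TZVP//B3LYP-D3(BJ)/def2-SVP in the gas phase.

The standard state is the remaining choice. Harmonic vibrations there bring a 4.5 kcal/mol barrier above the reactant at its lowest located minimum, in free energy (harmonic, 1 M) at ωB97M-V/def2-TZVP//B3LYP-D3(BJ)/def2-SVP in the gas phase. Low modes after Grimme there bring a 4.1 kcal/mol barrier above the reactant at its lowest located minimum, in free energy (low modes after Grimme, 1 M) at ωB97M-V/def2-TZVP//B3LYP-D3(BJ)/def2-SVP in the gas phase.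

Now keep the geometries and change the level. The barrier in electronic energy above the reactant at its lowest located minimum in the gas phase, always with the saddle point and the minima on both sides as optimised at B3LYP-D3(BJ)/def2-SVP, comes to 2.2 kcal/mol at B3LYP-D3(BJ)/def2-SVP, 3.7 kcal/mol at B3LYP-D3(BJ)/def2-TZVP, 4.2 kcal/mol at M06-2X/6-311+G(d,p), 4.2 kcal/mol at ωB97X-D/def2-TZVP and 4.8 kcal/mol at ωB97M-V/def2-TZVP. Each of the other levels can also be set against the one that produced the geometries. With B3LYP-D3(BJ)/def2-SVP as the reference, B3LYP-D3(BJ)/def2-TZVP//B3LYP-D3(BJ)/def2-SVP gives a barrier, counted from the reactant at its lowest located minimum, that is 1.5 kcal/mol higher, in electronic energy in the gas phase. Likewise, with B3LYP-D3(BJ)/def2-SVP as the reference, M06-2X/6-311+G(d,p)//B3LYP-D3(BJ)/def2-SVP gives a barrier, counted from the reactant at its lowest located minimum, that is 2.0 kcal/mol higher, in electronic energy in the gas phase. In the same way, with B3LYP-D3(BJ)/def2-SVP as the reference, ωB97X-D/def2-TZVP//B3LYP-D3(BJ)/def2-SVP gives a barrier, counted from the reactant at its lowest located minimum, that is 2.0 kcal/mol higher, in electronic energy in the gas phase.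

Where does the step lead? The path ends on a reaction energy that comes to -28.7 kcal/mol between the minima at the two ends of the path, in electronic energy at B3LYP-D3(BJ)/def2-SVP in the gas phase. The step also shows a reaction energy that comes to -32.8 kcal/mol between the minima at the two ends of the path, in electronic energy at ωB97M-V/def2-TZVP//B3LYP-D3(BJ)/def2-SVP in the gas phase.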